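`C[Si](C)(C)C[C:7](=O)[O:1]/[CH:6]=[CH:9]\[CH:5]=[N:8]\C>>C[Si](C)(C)C[C:7](=O)[N:8](C)/[CH:5]=[CH:9]\[CH:6]=[O:1]`

`CC(C)(C)[C:7](=O)[O:1]/[CH:6]=[CH:9]\[CH:5]=[N:8]\C>>CC(C)(C)[C:7](=O)[N:8](C)/[CH:5]=[CH:9]\[CH:6]=[O:1]`

Taken from left to right as drawn, the one reaction is a 1,5-shift of an acyl group from oxygen to nitrogen and so is the other.

The (trimethylsilyl)methyl member and the tert-butyl member rest on one chain of five atoms, O1, C6, C9, C5 and N8, with a methyl group on N8 and the carbonyl carbon C7 outside the chain. On the left-hand side of each, C7 is bound to O1 at one end of the chain, and the double bonds lie between C6 and C9 and between C5 and N8. On the right-hand side, C7 is bound to N8 at the other end, and O1 is the oxygen of an aldehyde end on C6. The new bond is N8-C7; O1-C7 is gone. Within the chain, C5-C9 rises to a double bond and C6-O1 rises to a double bond, while N8-C5 drops to a single bond and C9-C6 drops to a single bond. The one changed group stands on C7, directly on an atom whose bonds change, on both sides: the (trimethylsilyl)methyl member has a methylene carbon there that carries a silicon atom with three methyl groups, and the tert-butyl member has a quaternary carbon with three methyl groups. C7 separates that group from O1 on the left-hand side and from N8 on the right-hand side.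

Neither the kind of energy nor the level changes: each number is an electronic reaction energy at B3LYP-D3(BJ)/def2-SVP; the four numbers rest on the structures optimised in the gas phase; reaction energies are ranked with their signs, the more negative being the lower, and not ranked at 1.0 kcal/mol or less apart; right-hand side less left-hand side, taken between the reactant and the product, each at its lowest located minimum: that is either member's reaction energy.

The (trimethylsilyl)methyl member has a reaction energy of -6.1 kcal/mol in the gas phase, the tert-butyl member one of -4.4 kcal/mol; the (trimethylsilyl)methyl member's reaction energy is the lower of the two, by 1.7 kcal/mol.

The reaction energies in a conductor-like polarizable continuum model of toluene are -8.0 kcal/mol (the (trimethylsilyl)methyl member) and -5.1 kcal/mol (the tert-butyl member): the (trimethylsilyl)methyl member is lower in reaction energy by 2.9 kcal/mol.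

The difference, the tert-butyl member's reaction energy less the (trimethylsilyl)methyl member's, is itself a reaction energy: that of a formal exchange, the tert-butyl member's reaction run forwards and the (trimethylsilyl)methyl member's run backwards.

From the gas phase to the conductor-like model of toluene, -1.9 kcal/mol is the shift of the (trimethylsilyl)methyl member's reaction energy and -0.7 kcal/mol that of the tert-butyl member's; the difference between the two changes by 1.2 kcal/mol, from +1.7 kcal/mol to +2.9 kcal/mol.

For this class the count runs over 168 pairs, which draw on 147 reactions: this change of medium shifts a reaction energy by 1.0 kcal/mol and the difference within a pair by 0.6 kcal/mol, median sizes; in eight pairs out of ten the difference changes by at most 1.2 kcal/mol; for the 107 pairs that can be ranked in the gas phase, the ranking in the conductor-like model of toluene is the same in 95, reversed in none and too close to call in 12; this pair is part of that count.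

Given a further pair from this class, take the difference as it stands in the gas phase and use that value in the conductor-like model of toluene: eight pairs out of ten stay within 1.2 kcal/mol; the lower member stays the lower in 95 of 107 pairs that can be ranked; the 0.6 kcal/mol of a difference compares with 1.0 kcal/mol for a reaction energy on its own: larger, though not double; what is measured is the change of medium, not the error of the continuum model.

This pair: a change of 1.2 kcal/mol in the difference, within the 1.2 kcal/mol that covers eight pairs in ten; and the (trimethylsilyl)methyl member keeps the lower reaction energy from the gas phase to the conductor-like model of toluene.

How often such an estimate holds was counted on some computed cases of the class; for further cases it may hold less often.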